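Student: When someone quotes the barrier for this azide adding to the enal, which number do they mean?

Tutor: Start with the drawing. The whole step is `CC(C)(C)[N:5]=[N+:7]=[N-:6].C/[CH:8]=[CH:9]/C=O>>CC(C)(C)[N:5]1[N:7]=[N:6][C@H:9](C=O)[C@H:8]1C`. In the azide `CC(C)(C)[N:5]=[N+:7]=[N-:6]` the nitrogen N5 carries the tert-butyl group, N7 sits in the middle and N6 is the free end. In the enal `C/[CH:8]=[CH:9]/C=O` the carbon C8 bears a methyl group and C9 bears the aldehyde group. N5-C8 forms and N6-C9 forms, so a ring closes. The reacting atoms form a ring of five atoms at the saddle point, and the enal is s-cis there.

From the structures alone, the forecaster reasoned that pi bonds are only traded for sigma bonds, so the step should release energy. It reasoned that the release would be tempered by the lost conjugation between the aldehyde group and the former alkene. For the climb, the forecaster thought that the enal, with its aldehyde group pulling on C8, would pair well with N5. The forecaster expected the methyl and tert-butyl groups at the new N5-C8 bond to make the approach harder than for plainer partners.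

Now the convention: energies are given in electronic energy at ωB97M-V/def2-TZVP//B3LYP-D3(BJ)/def2-SVP in the gas phase, unless something else is named, and a barrier is counted from the separated molecules. For the saddle point the calculation finds a 15.9 kcal/mol barrier in electronic energy above the separated molecules at ωB97M-V/def2-TZVP//B3LYP-D3(BJ)/def2-SVP in the gas phase. The blind forecast of 21.0 kcal/mol for the barrier in electronic energy above the separated molecules at ωB97M-V/def2-TZVP//B3LYP-D3(BJ)/def2-SVP in the gas phase lies 5.1 kcal/mol over the calculated value. On the product side, the blind forecast of -27.0 kcal/mol for the reaction energy in electronic energy between the separate, relaxed molecules of the two sides at ωB97M-V/def2-TZVP//B3LYP-D3(BJ)/def2-SVP in the gas phase lies 2.2 kcal/mol under the calculated value.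

From where else can one count? Another starting point yields a 19.9 kcal/mol barrier in electronic energy above the complex of the two partners at ωB97M-V/def2-TZVP//B3LYP-D3(BJ)/def2-SVP in the gas phase.

Next keep the geometries and change the level: with the saddle point and the minima on both sides kept as optimised at B3LYP-D3(BJ)/def2-SVP, the barrier in electronic energy above the separated molecules in the gas phase comes to 10.0 kcal/mol at B3LYP-D3(BJ)/def2-SVP, 15.6 kcal/mol at B3LYP-D3(BJ)/def2-TZVP, 18.4 kcal/mol at M06-2X/def2-TZVP, 9.4 kcal/mol at PBE0-D3(BJ)/def2-SVP and 15.9 kcal/mol at ωB97M-V/def2-TZVP. Against the geometry's own level, in electronic energy in the gas phase, the change from B3LYP-D3(BJ)/def2-SVP to B3LYP-D3(BJ)/def2-TZVP//B3LYP-D3(BJ)/def2-SVP raises the barrier, counted from the separated molecules, by 5.6 kcal/mol. Likewise, in electronic energy in the gas phase, the change from B3LYP-D3(BJ)/def2-SVP to M06-2X/def2-TZVP//B3LYP-D3(BJ)/def2-SVP raises the barrier, counted from the separated molecules, by 8.4 kcal/mol. With the remaining functional, in electronic energy in the gas phase, the change from B3LYP-D3(BJ)/def2-SVP to PBE0-D3(BJ)/def2-SVP//B3LYP-D3(BJ)/def2-SVP moves the barrier, counted from the separated molecules, by 0.5 kcal/mol, which counts as about the same.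

The medium comes at the end. Going from the gas phase to a conductor-like polarizable continuum model of toluene at B3LYP-D3(BJ)/def2-SVP, in electronic energy, raises the barrier, counted from the separated molecules, by 1.4 kcal/mol. Going from the gas phase to a conductor-like polarizable continuum model of acetonitrile at B3LYP-D3(BJ)/def2-SVP, in electronic energy, raises the barrier, counted from the separated molecules, by 2.5 kcal/mol.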